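Exam question: trace the step `Brc1ccc([C:2]#[CH:3])cc1.C1CO[BH:6]O1>>Brc1ccc([C:2](=[CH2:3])[B:6]2OCCO2)cc1` bond by bond and state how high its barrier is.

C2 carries a para-bromophenyl ring, C3 carries one hydrogen, and the two carbons are joined by a triple bond. B6 carries H6 and two ring oxygens. Partner A is `[CH:3]#[C:2]c1ccc(Br)cc1`, which bears C2 and C3, and partner B is `[BH:6]1OCCO1`, which bears H6 and B6. The ring of partner B has five members. On the right of the drawing, C2 carries B6 as well as the aryl ring, and C3 carries two hydrogens, the former H6 among them. Two bonds form, C2-B6 and C3-H6, and B6-H6 breaks. C2-C3 is drawn triple on the left and double on the right.

As drawn, from left to right, this step is a hydroboration of an alkyne by a free monomeric borane, boron and hydrogen adding to one side over four centres.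

Three questions are open from the drawing. Does the path pass through an intermediate? How far has each bond come at the saddle point? Which partner gives up electrons?

On the first question, the path runs in one stage. The optimised saddle point has lengths of 1.77 Å for C2-B6 and 1.64 Å for C3-H6 and 1.28 Å for B6-H6 at the transition state. The path starts with a B6-H6 distance of 1.20 Å at the reactant end of the path, and it ends with a C2-B6 distance of 1.56 Å at the product end of the path and a C3-H6 distance of 1.09 Å.

By bond order is meant the Wiberg bond order in the IAO basis, by charge the IAO charge, at B3LYP-D3(BJ)/def2-SVP. Which of the two new bonds has come further? At the transition state, C2-B6 is further along than C3-H6, because the bond order of C3-H6 at the transition state, 0.20, is smaller than that of C2-B6, 0.50. Bond by bond, C2-B6 stands at 51% of its change in bond order at the transition state, C3-H6 stands at 21% of its change in bond order and B6-H6 stands at 35% of its change in bond order. The drawn triple bond shows a bond order of 2.14 for C2-C3. Where does the saddle point lie between the two ends of the path? On average the three forming and breaking bonds stand at 36% of their change in bond order, and the saddle point is early.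

The saddle point has a single imaginary frequency of 678i cm-1. Which bond does most of the stretching in that mode? C3-H6 makes up 80% of the stretching of the three forming and breaking bonds in the imaginary mode, and C2-B6 makes up 16% of the stretching of the three forming and breaking bonds in the imaginary mode.

Now the electrons. Partner A has given up 0.16 e of charge at the transition state, and partner B has taken up 0.16 e of charge at the transition state. On partner A, the atom to look at is C3, which starts as C3 with a charge of -0.21 e at the reactant end of the path and appears as C3 with a charge of -0.08 e at the transition state. Which pairing of frontier orbitals has the narrower gap? The gap from the HOMO of partner B to the LUMO of partner A at B3LYP-D3(BJ)/def2-SVP, 6.4 eV, is smaller than the gap from the HOMO of partner A to the LUMO of partner B at B3LYP-D3(BJ)/def2-SVP, 7.4 eV.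

That leaves the energy of the step. The setting, unless another is named: electronic energy, ωB97M-V/def2-TZVP//B3LYP-D3(BJ)/def2-SVP, the gas phase, with a barrier measured from the complex of the two partners. The climb to the saddle point comes out as a 39.9 kcal/mol barrier at ωB97M-V/def2-TZVP//B3LYP-D3(BJ)/def2-SVP in the gas phase, in electronic energy, above the complex of the two partners. Where does the step end? The two ends of the path are separated by a -42.4 kcal/mol reaction energy at ωB97M-V/def2-TZVP//B3LYP-D3(BJ)/def2-SVP in the gas phase, in electronic energy, between the minima at the two ends of the path.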